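`CS(=O)(=O)[N:9]=[N+:4]=[N-:8].COC[C:7](C(=O)OC)=[CH2:6]`

Start with what sits on the reacting atoms, before anything happens. In the azide, a methylsulfonyl group hangs on N9, while N4 in the middle and N8 at the end carry nothing further. In the alkene, C6 is a bare methylene end, and C7 bears an ester group and a methoxymethyl group. Here is the step as drawn: `CS(=O)(=O)[N:9]=[N+:4]=[N-:8].COC[C:7](C(=O)OC)=[CH2:6]>>COC[C@:7]1(C(=O)OC)[N:8]=[N:4][N:9](S(C)(=O)=O)[CH2:6]1`.

As drawn, from left to right, this step is a 1,3-dipolar cycloaddition of an azide to an alkene.

What has to change? The new bonds N9-C6 and N8-C7 form, C6-C7 drops to a single bond, and N9-N4 drops to a single bond. The product holds a five-membered ring.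

What would you expect from the structures alone? The forecaster reasoned that both partners would be electron-poor and would pair their frontier orbitals poorly. It expected an appreciably higher barrier than for an azide meeting an electron-rich alkene. It also expected the quaternary carbon forming at C7 to push the barrier upward. For the overall energy, the forecaster reasoned that trading two pi bonds for two new bonds should pay well. It expected the new ring and the lost conjugation of the ester to give part of that back. The forecaster concluded that the product should lie below the separated molecules, though less so than for a simpler alkene.

So how high is the barrier? Barriers are counted from the separated molecules; unless something else is named they are given in electronic energy, in the gas phase, at ωB97M-V/def2-TZVP//B3LYP-D3(BJ)/def2-SVP. The calculation gives a barrier of 17.1 kcal/mol in electronic energy above the separated molecules at ωB97M-V/def2-TZVP//B3LYP-D3(BJ)/def2-SVP in the gas phase. The blind forecast of 23.0 kcal/mol for the barrier in electronic energy above the separated molecules at ωB97M-V/def2-TZVP//B3LYP-D3(BJ)/def2-SVP in the gas phase came out 5.9 kcal/mol too high.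

Is that the only number for this saddle point? Walk through the kinds of energy. Zero-point energy is the vibrational energy that a molecule keeps even in its lowest vibrational state. With it in the count you reach a barrier of 18.6 kcal/mol in electronic energy with zero-point energy above the separated molecules at ωB97M-V/def2-TZVP//B3LYP-D3(BJ)/def2-SVP in the gas phase. Enthalpy comes next, with a barrier of 18.0 kcal/mol in enthalpy above the separated molecules at ωB97M-V/def2-TZVP//B3LYP-D3(BJ)/def2-SVP in the gas phase. The step to free energy brings a barrier of 32.8 kcal/mol in free energy (harmonic, 1 atm) above the separated molecules at ωB97M-V/def2-TZVP//B3LYP-D3(BJ)/def2-SVP in the gas phase. Treat the low modes after Grimme and you have a barrier of 33.2 kcal/mol in free energy (low modes after Grimme, 1 atm) above the separated molecules at ωB97M-V/def2-TZVP//B3LYP-D3(BJ)/def2-SVP in the gas phase. Move to the standard state of a solution-style concentration and you arrive at a barrier of 31.3 kcal/mol in free energy (low modes after Grimme, 1 M) above the separated molecules at ωB97M-V/def2-TZVP//B3LYP-D3(BJ)/def2-SVP in the gas phase.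

Now, where does the count start? Counted from the complex of the two partners the barrier in electronic energy at B3LYP-D3(BJ)/def2-SVP in the gas phase is 11.0 kcal/mol higher than counted from the separated molecules. Keep basis-set superposition in mind: with a double-zeta basis, partners that sit close use each other's basis functions, so the complex and the saddle point both come out a few kcal/mol too low relative to the separated molecules. And what do you get from there? You get a barrier of 24.0 kcal/mol in electronic energy above the complex of the two partners at ωB97M-V/def2-TZVP//B3LYP-D3(BJ)/def2-SVP in the gas phase. The free-energy count from the complex comes to a barrier of 26.2 kcal/mol in free energy (low modes after Grimme, 1 M) above the complex of the two partners at ωB97M-V/def2-TZVP//B3LYP-D3(BJ)/def2-SVP in the gas phase.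

Where does the step lead? The calculation finds a -28.4 kcal/mol reaction energy in electronic energy between the separate, relaxed molecules of the two sides at ωB97M-V/def2-TZVP//B3LYP-D3(BJ)/def2-SVP in the gas phase. The blind forecast of -27.0 kcal/mol for the reaction energy in electronic energy between the separate, relaxed molecules of the two sides at ωB97M-V/def2-TZVP//B3LYP-D3(BJ)/def2-SVP in the gas phase came out 1.4 kcal/mol too high, which counts as a hit. The path has a -19.4 kcal/mol reaction energy in electronic energy between the minima at the two ends of the path at ωB97M-V/def2-TZVP//B3LYP-D3(BJ)/def2-SVP in the gas phase. You also meet a -13.7 kcal/mol reaction energy in electronic energy between the minima at the two ends of the path at B3LYP-D3(BJ)/def2-SVP in the gas phase.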